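A: On seeing `N1(C(=O)Cn2c([c:1]([F:3])c(C(F)(F)F)n2)C)CCN(c2ccc(Cl)c(OC)c2)CC1.c1[c:4](cccc1)[O-:8]>>C(N1CCN(CC1)c1cc(OC)c(cc1)Cl)(Cn1nc(C(F)(F)F)[c:1](c1C)[O:8][c:4]1ccccc1)=O.[F-:3]`, the forecaster thought C1 a poor electrophile.

B: What kind of step is drawn?

A: As drawn, the step is an attack of an anionic nucleophile on an aromatic carbon that carries a halogen.

B: Which bonds change, and what surrounds them?

A: C1-O8 forms and C1-F3 breaks. The ring has five members, two of them nitrogen. C1 stands between the carbon bearing the trifluoromethyl group and the carbon bearing the methyl group.

B: What did the forecaster read in that ring?

A: The forecaster reasoned that the ring was electron-rich and that this carbon was its most electron-rich position. The forecaster argued that the two nitrogens could not take up the incoming charge as a para nitro group would on a benzene ring. It expected the main help from the trifluoromethyl group and the ring nitrogen next to it.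

B: And the two anions?

A: The forecaster reasoned that phenoxide in the gas phase was a fairly weak nucleophile and that bare fluoride was a less stabilised anion. The forecaster concluded that charge transfer would run uphill and that the transition state should be late. The forecaster assumed that weak contacts between the partners would be partly given up before attack. The forecaster judged that both factors would add to the barrier.

B: What geometry did it picture?

A: The forecaster expected C1-O8 to be largely formed at the saddle point but longer than in the product. The forecaster expected C1-F3 to be stretched because fluoride should begin to leave while staying attached until the ring carbon had rehybridised substantially.

B: What stands behind the numbers that answer this?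

A: The neural network potential OrbMol v2 produced both geometries and energies. The scale is gas-phase electronic energy, from the partners' complex. The barrier counts from a single arrangement and conformer of the partners, and a lower one is not ruled out.

B: How high is the barrier?

A: The calculation arrives at a barrier that comes to 33.3 kcal/mol. The blind forecast of 30.0 kcal/mol for the barrier proved 3.3 kcal/mol too low.

B: And the energy of the overall step?

A: The computed step carries an 8.7 kcal/mol reaction energy between the minima at either end, the products staying together as one complex.

B: What do the bonds look like at the saddle point?

A: The charges and the Wiberg bond orders were taken from GFN2-xTB. The transition state carries C1-O8 with a bond order of 0.95 in the transition structure, C1-F3 with a bond order of 0.44 and C4-O8 with a bond order of 1.04.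

B: Where does the charge stand in that picture?

A: The phenoxide has given up electron density at the saddle point, and the substrate has taken up electron density at the saddle point.

B: Now the lengths, with oxygen.

A: The product side has a C1-O8 separation of 1.36 Å at the path's end. The optimised saddle point has a C1-O8 distance of 1.41 Å in the transition state. The guess of 1.65 Å for C1-O8 lay 0.24 Å too long.

B: And fluorine?

A: The reactant side has C1-F3 of length 1.33 Å at the reactant end of the path. The saddle point has a C1-F3 separation of 1.75 Å in the transition structure. The forecast of 1.80 Å for C1-F3 lay 0.05 Å too long. The potential aims to copy ωB97M-V with def2-TZVPD. A shift fitted to DFT on similar steps lowered the energy of the saddle point by three tenths of a kcal/mol.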